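How high a barrier separates the two sides of this step: `c12cc(F)ccc1[nH]c1CCC[N:9](Cc12)CCC[CH2:3][Br:4]>>C1CC[CH2:3][N+:9]12CCCc1c(c3c(ccc(F)c3)[nH]1)C2.[Br-:4]`? What happens here is a displacement of bromide by an amine of the same chain, which closes a ring. Before any energy can mean something, the drawing has to be read. The reactant holds a seven-membered ring containing one nitrogen, fused to a fluorine-bearing ring system. The product holds a second ring at that nitrogen, a five-membered one, and the nitrogen there carries a positive formal charge. Two bonds change: N9-C3 forms and C3-Br4 breaks. C3 is a methylene end, and three further methylene groups link it to N9. N9 bears three carbons in the reactant and four in the product.

What has to be known next? At the saddle point, how far are N9 and C3 from each other, and how far is C3 from Br4? A distance needs a reference. The reference for the breaking bond is C3-Br4 at 1.95 Å in the path's first minimum. Against that, the optimised structure shows lengths of 2.00 Å for N9-C3 and 2.55 Å for C3-Br4 in the transition structure. The reference for the forming bond is N9-C3 at 1.51 Å at the product end.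

How much of each bond exists at that geometry? Here, GFN2-xTB yielded the Wiberg bond orders. The same structure carries N9-C3 with a bond order of 0.36 in the transition state and C3-Br4 with a bond order of 0.51.

With the geometry in hand, the energy question comes back. What does that arrangement cost? The origin of the energies and geometries is the neural network potential OrbMol v2. Here, counting starts at the minimum on the reactant side, with gas-phase free energy (298 K and 1 atm, Grimme's treatment of low modes), unless noted. The step requires a barrier of 26.3 kcal/mol. One question remains: do the products lie beneath the reactant, or above it? The step has a reaction energy that comes to -1.5 kcal/mol from start to end of the path, the products lying together as an ion pair. The path was followed from a single starting conformer. The potential imitates ωB97M-V with def2-TZVPD.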